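The reaction as drawn is `C[C:2](/[CH:1]=[N:9]/Cc1ccccc1)=[N+:3]=[N-:6]>>C[c:2]1[cH:1][n:9](Cc2ccccc2)[n:6][n:3]1`, with a methyl group on C2, a hydrogen on C1 and a benzyl group on N9. The step drawn here, read from left to right, is a ring closure of an alpha-diazoimine to a 1,2,3-triazole. In the reactant `C[C:2](/[CH:1]=[N:9]/Cc1ccccc1)=[N+:3]=[N-:6]`, C2 is the diazo carbon: it carries the methyl group, a double bond to N3 and a single bond to C1. N3 bears the formal positive charge, and N6, the terminal nitrogen, bears the formal negative charge. C1 is the imine carbon, joined to N9 by a double bond, and N9 holds the benzyl group through its methylene carbon. N6, N3, C2, C1 and N9 make up an unbroken chain of five atoms, with N6 and N9 at its ends. N9-N6 forms and closes the ring. C1-C2 rises to a double bond, and N9-C1 and C2-N3 drop to single bonds. The product `C[c:2]1[cH:1][n:9](Cc2ccccc2)[n:6][n:3]1` has a new five-membered ring of two carbons and three nitrogens, in which N9 bears the benzyl group and is bonded to both C1 and N6, and it has no formal charges. The geometries come from B3LYP-D3(BJ)/def2-SVP; the barriers, electronic energies in the gas phase, count from the reactant at its lowest located minimum. This step's barrier is 13.1 kcal/mol at M06-2X/def2-TZVP and 10.2 kcal/mol at ωB97M-V/def2-TZVP: it moves by -2.9 kcal/mol. The 80 steps of its class computed alike show -2.4 kcal/mol in the median for that change, eight of ten between -3.0 kcal/mol and -1.9 kcal/mol: this step lies inside that span. A next step of this class computed alike: its barrier at M06-2X/def2-TZVP plus the class's median, give or take 0.6 kcal/mol, is what to expect at ωB97M-V/def2-TZVP: it held in eight of ten or more of these steps. If nothing is added, this step's barrier at M06-2X/def2-TZVP is 2.9 kcal/mol off the one at ωB97M-V/def2-TZVP; the class's median added gives a sum of 10.7 kcal/mol, 0.5 kcal/mol away: within the allowance. The 80 steps counted include this step.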